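Here is the drawing for today: `COC[CH2:8][C@@H:2]1[CH2:3][CH2:7][CH2:6][N:9]([c:5]2c3c(N)c(C(N)=O)sc3nc[cH:1]2)[CH2:4]1`

Start at the methoxy end. The oxygen leads through a methylene to C8, and C8 hangs on C2 of a saturated ring. From C2 the ring runs through C4 to the nitrogen N9, then on through C6, C7 and C3 back to C2. N9 carries C5, a carbon of a pyridine ring fused to a thiophene. On one side of C5 sits C1, which bears a hydrogen. On the other side is a fusion carbon, and next to that the thiophene carbon with the amino group. The next thiophene carbon holds the carboxamide, and it is bonded to the sulfur.

What happens here is a piperidine ring passing out of its chair.

The folding atoms are C2-C4-N9-C6-C7-C3, with the methoxyethyl chain on C2 and the whole fused aromatic on N9 riding along.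

The neural network potential OrbMol v2 provided the energies and structures.

Questions for the walk: where does the chain on C2 sit at the start, and what shape does the ring reach? Does N9 stay pyramidal on the way? How much does the ring pucker change? How far does the aromatic turn about N9-C5?

C8 on C2 is equatorial in the starting chair. The two minima are a chair and a boat-like form. The angle sum at N9 goes from about 345° in the chair to 356° at the saddle point and to about 340° in the boat-like form. In the chair the total pucker of the ring is 0.56 Å, at the saddle point 0.56 Å, in the boat-like form 0.78 Å. The twist about N9-C5 (zero when flat) measures about 75° at the saddle.

The potential was built to copy ωB97M-V/def2-TZVPD.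

Now the energy side of the notes.

Gas-phase electronic energy is meant, counted from the first minimum.

Leaving the chair costs a 10.7 kcal/mol barrier.

The barrier belongs to a single initial conformer.

The end lies 2.7 kcal/mol above the start. The profile closes with 8.0 kcal/mol for the reverse step.

Other ways out of this chair, and the other chair, were not computed.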